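I begin with the bonds that change in this step: `[Ni:4]([Br:2])(<-[P:5](C1CCCCC1)(C1CCCCC1)C1CCCCC1)[CH2:3][CH2:6]c1cccc(c1-c1cc2c(nc(nc2)CO)nc1N)Cl>>[NiH:4]<-1(<-[P:5](C2CCCCC2)(C2CCCCC2)C2CCCCC2)([Br:2])<-[CH:6](=[CH2:3]1)c1cccc(Cl)c1-c1cc2c(nc(nc2)CO)nc1N`. As drawn, Ni4-H6 forms, and C6-H6 breaks; C6 joins Ni4 as part of the bound alkene. What happens here is a beta-hydride elimination at nickel. I read the metal next. At the start Ni4 bears tricyclohexylphosphine and bromide. The third partner on Ni4 is the alkyl carbon C3, bonded to C6. C6 carries a benzene ring with a chlorine and a fused nitrogen heterocycle, and that heterocycle bears an amino group and a hydroxymethyl group. The structures and energies were computed with a neural network potential, OrbMol v2. At the start H6 and C6 are held by Ni4 in an agostic contact that is not drawn. The complex was taken as a singlet throughout.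

The forecaster was given the drawing, the kind of step, the method and a note on the starting form, and no number. The forecaster read the start as already well along the path, with the C6-H6 bond filling the vacant site on a neutral nickel alkyl. It judged the step to be mainly a shift of H6 from C6 to Ni4 as the C3-C6 bond gained double-bond character, with no ligand having to leave, and it took the stretch already present in C6-H6 to offset nickel's fairly weak bond to hydrogen. The phosphine opposite C3 had already weakened Ni4-C3, it reasoned, and bromide helped to stabilise the product hydride, so it settled on a low barrier. The forecaster judged that the aryl group on C6 offered the developing alkene some help, but that the chlorine and the biaryl partner twisted it, that the phosphine crowded the product's metal centre, and that the distant heterocycle played little part. Breaking the carbon-hydrogen bond looked slightly dearer than what the new nickel-hydrogen bond and the alkene contact repaid, so it called the step mildly uphill. It placed the saddle point late, with Ni4-H6 near a normal hydride length but still slightly long.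

I read the start first. At the start C6-H6 measures 1.17 Å, and at the start Ni4-C6 reads 2.18 Å. At the start Ni4-C3 is 1.87 Å, at the saddle point 1.99 Å. Now I follow the moving hydrogen. Ni4-H6 comes to 1.44 Å at the transition state, against 1.75 Å at the start and 1.43 Å at the end. The guess of 1.49 Å for Ni4-H6 at the saddle ended up 0.05 Å too long. No length is given for C6-H6 in the transition structure, where the method is less sure. Then I check the carbon pair. C3-C6 comes to 1.40 Å at the transition state, against 1.50 Å at the start and 1.35 Å at the end. I look at the other ligands too. Ni4-P5 is 2.29 Å at the start, 2.22 Å in the transition state and 2.16 Å at the end. At the transition state Ni4-Br2 is 2.36 Å; it is 2.30 Å at the start and 2.38 Å at the end. The angle C3-Ni4-Br2 reads 92° at the saddle point, against 93° at the start and 93° at the end. On Ni4, C3 lies opposite P5 at the start and the former H6 opposite Br2 at the end; forms with the ligands rearranged were left out. I turn to the energies. OrbMol v2 was fitted to ωB97M-V/def2-TZVPD, and a small network taught at that level on like steps corrected the electronic energies. Zero-point energy is not part of the electronic energies, while a hydrogen moves in this step. Barriers count from the starting minimum, as gas-phase electronic energy. The path passes through a saddle point 7.4 kcal/mol above the start. The barrier belongs to a single starting conformer. For the barrier the guess came to 6.0 kcal/mol, 1.4 kcal/mol too low. The second minimum sits 2.1 kcal/mol below the first. The guess of 3.0 kcal/mol for the end minus the start turned out 5.1 kcal/mol too high.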